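`C[S@:4](=[O:3])[S:9][CH2:7]c1ccc(F)cc1`

Notes to self, starting from the drawing. On the left, S4 carries a methyl group, the doubly bonded oxygen O3 and the sulfur S9; S9 is bonded to C7, a methylene carbon with two hydrogens, H7 among them, and a phenyl ring that has fluorine para to C7. Full scheme: `C[S@:4](=[O:3])[S:9][CH2:7]c1ccc(F)cc1>>C[S:4][OH:3].Fc1ccc([CH:7]=[S:9])cc1`.

The step drawn here, read from left to right, is a syn elimination of a thiosulfinate over five centres, giving a thiocarbonyl compound and a sulfenic acid.

The left side is one molecule, the thiosulfinate `C[S@:4](=[O:3])[S:9][CH2:7]c1ccc(F)cc1`, with S4 and S9 directly bonded. The right side is two molecules. In the sulfenic acid `C[S:4][OH:3]`, S4 bears the methyl group and O3, and O3 bears the former H7. In the thiocarbonyl compound `Fc1ccc([CH:7]=[S:9])cc1`, C7 bears one hydrogen and the fluorinated phenyl ring and is doubly bonded to S9. H7 passes from C7 to O3: H7-C7 breaks and H7-O3 forms. S9-S4 breaks as well, which parts the two product molecules. S4-O3 drops to a single bond. C7-S9 rises to a double bond. S4 is drawn as a stereocentre with a set configuration on the left; in the sulfenic acid it is drawn with none.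

Electronic energies in the gas phase are used throughout; both levels are run on one set of geometries, from B3LYP-D3(BJ)/def2-SVP; reaction energies are differences between the separate, relaxed molecules of the two sides.

At M06-2X/def2-TZVP this step's reaction energy is 16.6 kcal/mol; at ωB97M-V/def2-TZVP it is 18.4 kcal/mol; that is a shift of +1.8 kcal/mol.

Among the 83 steps counted for this class, the median shift is +1.5 kcal/mol, with eight of ten between +0.9 kcal/mol and +2.0 kcal/mol; among those counted, this step lies inside that span.

On a further step of the class, its reaction energy at M06-2X/def2-TZVP plus 1.5 kcal/mol stands for the one at ωB97M-V/def2-TZVP, usually to within 0.6 kcal/mol (how far the span above reaches from its median); such a margin covers the move from one level to the other and says nothing of the error left at the second.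

For this step the rule yields 16.6 kcal/mol plus 1.5 kcal/mol, that is 18.1 kcal/mol; the value computed at ωB97M-V/def2-TZVP is 18.4 kcal/mol, a gap of 0.3 kcal/mol, inside the margin.

How often such an estimate holds was counted on some computed cases of the class; for further cases it may hold less often.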